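`CCOC(=O)C[C@@:3]1([Cl:9])[N:8]=[N:2]1`

Student: What happens to the loss of nitrogen from this chlorinated three-membered ring when the group on its side chain is changed?

Tutor: Begin with what both reactions share. Each starts from a three-membered ring of C3, N2 and N8, with a double bond between the two nitrogen atoms, and C3 also carries Cl9 and a methylene carbon. Here is the ethoxycarbonyl member as a whole reaction: `CCOC(=O)C[C@@:3]1([Cl:9])[N:8]=[N:2]1>>CCOC(=O)C[C:3][Cl:9].[N:8]#[N:2]`. Read it from left to right. C3-N8 breaks and C3-N2 breaks, in the same step, and N8 and N2 leave as a molecule of nitrogen with a triple bond between them. C3 ends up with two neighbours, Cl9 and the methylene carbon.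

Now the one change. The ethoxycarbonyl member starts from `CCOC(=O)C[C:3]1([Cl:9])[N:8]=[N:2]1`, and the trifluoromethoxy member starts from `FC(F)(F)OC[C:3]1([Cl:9])[N:8]=[N:2]1`. Each varied group stands on the methylene carbon. That carbon is bonded to C3, and the varied group sits on its other side, two bonds from C3. The varied group itself neither gains nor loses a bond in the step. What does a change at that distance do to the barrier? And what does it do to the two bonds at C3 at the transition state?

Energies first. For all that comes, the level is ωB97M-V/def2-TZVP//B3LYP-D3(BJ)/def2-SVP in the gas phase and the energies are given in electronic energy, unless something else is named; a barrier is counted from the reactant at its lowest located minimum. In the calculation, from the trifluoromethoxy member to the ethoxycarbonyl member the barrier in electronic energy above the reactant at its lowest located minimum at ωB97M-V/def2-TZVP//B3LYP-D3(BJ)/def2-SVP in the gas phase goes up by 4.0 kcal/mol, from 31.4 kcal/mol to 35.4 kcal/mol.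

Turn now to the transition states, one bond at a time. Start with the bond to N8: C3-N8 at the transition state of the ethoxycarbonyl member, 1.76 Å, is shorter than that bond at the transition state of the trifluoromethoxy member, 2.06 Å. Then the bond to N2: C3-N2 at the transition state of the ethoxycarbonyl member, 2.07 Å, is longer than that bond at the transition state of the trifluoromethoxy member, 1.76 Å. Inside each member, C3-N8 at the transition state of the trifluoromethoxy member, 2.06 Å, is longer than C3-N2, 1.76 Å, and C3-N2 at the transition state of the ethoxycarbonyl member, 2.07 Å, is longer than C3-N8, 1.76 Å.

On the bond orders, the bond orders are of Wiberg's kind, in the IAO basis, at B3LYP-D3(BJ)/def2-SVP, and the two members are about the same in the mean share of their change in bond order that the two breaking bonds have made and the synchronicity, all at the transition state. For the place of the saddle point on the path, the transition state is central in both members.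

Where does the step end? For the two sides of the reaction, the calculation has that the reaction energy in electronic energy between the separate, relaxed molecules of the two sides at ωB97M-V/def2-TZVP//B3LYP-D3(BJ)/def2-SVP in the gas phase for the trifluoromethoxy member, 5.5 kcal/mol, is lower than that for the ethoxycarbonyl member, 8.7 kcal/mol. There is also a second computed pair of barriers: the barrier in electronic energy above the reactant at its lowest located minimum at B3LYP-D3(BJ)/def2-SVP in the gas phase for the ethoxycarbonyl member, 34.4 kcal/mol, is higher than that for the trifluoromethoxy member, 31.8 kcal/mol.

Does the barrier go along with the C3-N2 distance at the transition state?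

In this pair the lower barrier in electronic energy above the reactant at its lowest located minimum at ωB97M-V/def2-TZVP//B3LYP-D3(BJ)/def2-SVP in the gas phase goes with the shorter C3-N2 distance at the transition state.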